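Shown `C/C=C/[CH:4]=[CH:5]\[CH:8]=[C:9](\OC)[CH3:1]>>C/C=C/[CH2:4]/[CH:5]=[CH:8]\[C:9](OC)=[CH2:1]`, the forecaster thought of a hydrogen handed along a conjugated carbon chain.

The drawn structures fix the atoms. C1 is a methyl carbon on C9, H1 is one of its three hydrogens, and C9 also carries the methoxy group. From C9 a chain of alternating double and single bonds runs through C8 and C5 to C4, and C4 bears a propenyl group. The two ends of the migration, C1 and C4, are thus separated along the chain by C9, C8 and C5. On the right-hand side the former H1 stands on C4, which is now saturated, and C1 has become a methylene end. The propenyl group stays on C4, and its double bond is no longer joined in conjugation to C5 and C8. So H1-C1 breaks and H1-C4 forms, while C1-C9 rises to a double bond, C8-C5 rises to a double bond, C9-C8 drops to a single bond and C5-C4 drops to a single bond.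

The step drawn here, read from left to right, is a [1,5]-sigmatropic hydrogen shift.

The forecaster reasoned that the hydrogen would move in one concerted passage. The forecaster pictured a fairly symmetric cyclic transition state with H1 bridging C1 and C4 at roughly equal, elongated distances. The forecaster argued that the methoxy group on C9 should stabilise that transition state by donating electron density, and it expected a barrier a bit below that of a plain pentadiene. It reasoned that the reaction would lose some conjugation, and that this loss should push the transition state slightly toward the product side. Even so, the forecaster expected a geometry close to symmetric, with the bond from H1 to C1 only a little longer than the bond from H1 to C4. It concluded that the transition state would be essentially central.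

Everything from here on comes from the calculation. Barriers are counted from the reactant at its lowest located minimum; unless something else is named they are given in electronic energy with zero-point energy, in the gas phase, at ωB97M-V/def2-TZVP//B3LYP-D3(BJ)/def2-SVP.

A first question is whether the surrounding medium touches the barrier. Going from the gas phase to the SMD (solvation model based on density) continuum model of acetonitrile at B3LYP-D3(BJ)/def2-SVP, in electronic energy, raises the barrier, counted from the reactant at its lowest located minimum, by 1.4 kcal/mol, and going from the gas phase to the SMD (solvation model based on density) continuum model of toluene at B3LYP-D3(BJ)/def2-SVP, in electronic energy, moves the barrier, counted from the reactant at its lowest located minimum, by 0.8 kcal/mol, which counts as about the same.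

How high is the barrier across the methods tried? With the saddle point and the minima on both sides kept as optimised at B3LYP-D3(BJ)/def2-SVP, the barrier in electronic energy with zero-point energy above the reactant at its lowest located minimum in the gas phase comes to 41.6 kcal/mol at B3LYP-D3(BJ)/def2-SVP, 43.4 kcal/mol at M06-2X/6-31G(d), 40.0 kcal/mol at PBE0-D3(BJ)/def2-SVP, 42.2 kcal/mol at ωB97X-D/def2-SVP and 43.5 kcal/mol at ωB97M-V/def2-TZVP. The blind forecast of 34.0 kcal/mol for the barrier in electronic energy with zero-point energy above the reactant at its lowest located minimum at ωB97M-V/def2-TZVP//B3LYP-D3(BJ)/def2-SVP in the gas phase lies 9.5 kcal/mol under the calculated value.

The step as a whole comes with a reaction energy of 8.1 kcal/mol in electronic energy with zero-point energy between the separate, relaxed molecules of the two sides at ωB97M-V/def2-TZVP//B3LYP-D3(BJ)/def2-SVP in the gas phase.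

Attention now moves from energies to the saddle point itself, which has a single imaginary frequency of 1521i cm-1. Take the bond that forms. The path ends with H1-C4 at 1.10 Å at the product end of the path. The optimised saddle point has H1-C4 at 1.44 Å at the transition state. The forecast of 1.40 Å for H1-C4 is 0.04 Å shorter than the calculated value and counts as a hit.

The bond that breaks poses the same question from the other side. The path opens with H1-C1 at 1.10 Å at the reactant end of the path, and the saddle point has H1-C1 at 1.46 Å at the transition state. For the bond leaving C1, the forecast of 1.44 Å for H1-C1 is 0.02 Å shorter than the calculated value and counts as a hit. H1-C4 at the transition state, 1.44 Å, and H1-C1, 1.46 Å, are about the same.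

Lengths are one measure of the saddle point, and bond orders are a second. The charges are IAO charges and the bond orders are of Wiberg's kind, in the IAO basis, at B3LYP-D3(BJ)/def2-SVP. The two bonds to H1 show a bond order of 0.45 for H1-C4 at the transition state and a bond order of 0.45 for H1-C1. Along the carbon chain the calculation has a bond order of 1.37 for C1-C9 and a bond order of 1.56 for C8-C5. The other two carbon bonds show a bond order of 1.30 for C9-C8 and a bond order of 1.27 for C5-C4.

Charges come next, and the calculation records C4 with a charge of -0.16 e at the reactant end of the path and C4 with a charge of -0.24 e at the transition state. For the migrating atom the values are H1 with a charge of 0.15 e at the reactant end of the path and H1 with a charge of 0.15 e at the transition state.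

How far have the two bonds to H1 come? H1-C4 has made 49% of its change in bond order, and H1-C1 has made 54% of its change in bond order. The two forming and breaking bonds have made 51% of their change in bond order on average, with a synchronicity of 0.95 at the transition state. The blind forecast that the transition state would be central holds: the saddle point is central.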